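Before any energy is trusted, what exactly is on the drawing, and which groups sit next to the bonds that change? The drawing comes first: `C[C:3]1=[C:7](OC(F)(F)F)[CH2:5][N:4]=[N:9][CH2:8]1>>C[C:3]([C:7](OC(F)(F)F)=[CH2:5])=[CH2:8].[N:4]#[N:9]`. The ring of `C[C:3]1=[C:7](OC(F)(F)F)[CH2:5][N:4]=[N:9][CH2:8]1` has six atoms. C5 and C8 are its two methylene carbons, with C5 bonded to N4 and C8 bonded to N9. C3 bears a methyl group and C7 bears a trifluoromethoxy group through its oxygen, and these two carbons share the ring's carbon-carbon double bond. Each substituted carbon therefore stands next to a methylene carbon: C3 next to C8, C7 next to C5.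

Which bonds have to change? C5-N4 and C8-N9 break. C5-C7 rises to a double bond, C3-C8 rises to a double bond, and C7-C3 drops to a single bond. N9-N4 ends as the triple bond of dinitrogen. The step drawn here, read from left to right, is a retro-Diels-Alder loss of dinitrogen from a 3,6-dihydropyridazine to a diene.

Two things have to be known: how high the barrier is, and what separates the two sides. A third question follows for the careful reader: how much does each number depend on the level of theory? The saddle point and the minima on both sides were optimised at B3LYP-D3(BJ)/def2-SVP, and every other level here is a single point on those geometries.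

Barriers are counted from the reactant at its lowest located minimum; unless something else is named they are given in electronic energy, in the gas phase, at B3LYP-D3(BJ)/def2-SVP. For the level of the geometry itself, the step faces a 10.8 kcal/mol barrier in electronic energy above the reactant at its lowest located minimum at B3LYP-D3(BJ)/def2-SVP in the gas phase. Between its two sides the step carries a reaction energy of -30.9 kcal/mol in electronic energy between the separate, relaxed molecules of the two sides at B3LYP-D3(BJ)/def2-SVP in the gas phase.

What becomes of these two numbers when the basis set alone is changed, to B3LYP-D3(BJ)/def2-TZVP? The step now faces a 9.0 kcal/mol barrier in electronic energy above the reactant at its lowest located minimum at B3LYP-D3(BJ)/def2-TZVP//B3LYP-D3(BJ)/def2-SVP in the gas phase. Its two sides are separated by a reaction energy of -37.0 kcal/mol in electronic energy between the separate, relaxed molecules of the two sides at B3LYP-D3(BJ)/def2-TZVP//B3LYP-D3(BJ)/def2-SVP in the gas phase. Set against B3LYP-D3(BJ)/def2-SVP, B3LYP-D3(BJ)/def2-TZVP//B3LYP-D3(BJ)/def2-SVP lowers the barrier, counted from the reactant at its lowest located minimum, by 1.8 kcal/mol, both in electronic energy in the gas phase.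

A sceptic also asks about a different method, so M06-2X/6-31G(d) is next: what does it return for the same structures? The step here faces a 13.2 kcal/mol barrier in electronic energy above the reactant at its lowest located minimum at M06-2X/6-31G(d)//B3LYP-D3(BJ)/def2-SVP in the gas phase. Its two sides are separated by a reaction energy of -31.4 kcal/mol in electronic energy between the separate, relaxed molecules of the two sides at M06-2X/6-31G(d)//B3LYP-D3(BJ)/def2-SVP in the gas phase. Set against B3LYP-D3(BJ)/def2-SVP, M06-2X/6-31G(d)//B3LYP-D3(BJ)/def2-SVP raises the barrier, counted from the reactant at its lowest located minimum, by 2.4 kcal/mol, both in electronic energy in the gas phase.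

And with that method kept, what comes of a change of basis set, to M06-2X/def2-TZVP? The calculation arrives at a 12.7 kcal/mol barrier in electronic energy above the reactant at its lowest located minimum at M06-2X/def2-TZVP//B3LYP-D3(BJ)/def2-SVP in the gas phase. For the two sides it returns a reaction energy of -37.6 kcal/mol in electronic energy between the separate, relaxed molecules of the two sides at M06-2X/def2-TZVP//B3LYP-D3(BJ)/def2-SVP in the gas phase. Set against B3LYP-D3(BJ)/def2-SVP, M06-2X/def2-TZVP//B3LYP-D3(BJ)/def2-SVP raises the barrier, counted from the reactant at its lowest located minimum, by 1.8 kcal/mol, both in electronic energy in the gas phase.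

Two further levels remain to be checked, each on its own terms. What does ωB97M-V/def2-TZVP say? The step here meets a 13.5 kcal/mol barrier in electronic energy above the reactant at its lowest located minimum at ωB97M-V/def2-TZVP//B3LYP-D3(BJ)/def2-SVP in the gas phase. Its two sides carry a reaction energy of -36.4 kcal/mol in electronic energy between the separate, relaxed molecules of the two sides at ωB97M-V/def2-TZVP//B3LYP-D3(BJ)/def2-SVP in the gas phase. Set against B3LYP-D3(BJ)/def2-SVP, ωB97M-V/def2-TZVP//B3LYP-D3(BJ)/def2-SVP raises the barrier, counted from the reactant at its lowest located minimum, by 2.7 kcal/mol, both in electronic energy in the gas phase.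

And what does ωB97X-D/6-311+G(d,p) say, as the last level to be checked? The step meets a 14.3 kcal/mol barrier in electronic energy above the reactant at its lowest located minimum at ωB97X-D/6-311+G(d,p)//B3LYP-D3(BJ)/def2-SVP in the gas phase. Its two sides carry a reaction energy of -33.0 kcal/mol in electronic energy between the separate, relaxed molecules of the two sides at ωB97X-D/6-311+G(d,p)//B3LYP-D3(BJ)/def2-SVP in the gas phase. Set against B3LYP-D3(BJ)/def2-SVP, ωB97X-D/6-311+G(d,p)//B3LYP-D3(BJ)/def2-SVP raises the barrier, counted from the reactant at its lowest located minimum, by 3.5 kcal/mol, both in electronic energy in the gas phase.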